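The frontier orbitals of the two molecules are the place to begin, and partner A is `CC[CH:9]=[N+:7]=[N-:6]`, which bears N6, N7 and C9, and partner B is `COC[C:8](C)=[S:3]`, which bears S3 and C8. The calculation places the HOMO of partner A at -5.7 eV at B3LYP-D3(BJ)/def2-SVP and the LUMO of partner A at -1.2 eV at B3LYP-D3(BJ)/def2-SVP. Partner B has the HOMO of partner B at -5.9 eV at B3LYP-D3(BJ)/def2-SVP and the LUMO of partner B at -2.0 eV at B3LYP-D3(BJ)/def2-SVP. Which filled orbital lies closer to the empty orbital of the other molecule? The gap from the HOMO of partner B to the LUMO of partner A at B3LYP-D3(BJ)/def2-SVP, 4.7 eV, is larger than the gap from the HOMO of partner A to the LUMO of partner B at B3LYP-D3(BJ)/def2-SVP, 3.7 eV.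

What has to happen between the two molecules? The step is drawn as `CC[CH:9]=[N+:7]=[N-:6].COC[C:8](C)=[S:3]>>CC[C@@H:9]1[N:7]=[N:6][C@:8](C)(COC)[S:3]1`. As drawn, from left to right, this step is a 1,3-dipolar cycloaddition of a diazo compound to a thiocarbonyl group.

In the drawing, S3 of partner B takes up a bond to C9 of partner A, and C8 takes up a bond to N6. These two bonds form, and C9, N7, N6, C8 and S3 then make up a ring of five atoms. C9-N7 drops to a single bond, and S3-C8 drops to a single bond. N7-N6 is drawn double on both sides. C9 bears an ethyl group and a hydrogen, and C8 bears a methyl group and a methoxymethyl group.

Do the two new bonds change as a pair, or does one go on its own? Along the path the bonds change in one stage, and along the path C9-S3 and N6-C8 change together.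

How long are the new bonds at the saddle point? The optimised structure, with a single imaginary frequency of 295i cm-1, has 2.52 Å for C9-S3 and 2.24 Å for N6-C8 at the transition state. The product has C9-S3 at 1.85 Å at the product end of the path and N6-C8 at 1.48 Å.

How is the motion of that mode shared out? C9-S3 makes up 36% of the stretching of the two forming bonds in the imaginary mode, and N6-C8 makes up 64% of the stretching of the two forming bonds in the imaginary mode.

How far has each bond come in electronic terms? Here by bond order is meant the Wiberg bond order in the IAO basis, by charge the IAO charge, at B3LYP-D3(BJ)/def2-SVP. The bond order of C9-S3 at the transition state, 0.29, and that of N6-C8, 0.29, are about the same. The bonds already present in the partners stand at C9-N7 with a bond order of 1.35 at the transition state, S3-C8 with a bond order of 1.54 and N7-N6 with a bond order of 2.26.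

Where between reactant and product does this saddle point lie? On average the two forming bonds stand at 29% of their change in bond order, and this is an early transition state.

Now for the energies: unless something else is named, an energy here is a free energy (harmonic, 1 atm) at PBE0-D3(BJ)/def2-TZVP on geometries from B3LYP-D3(BJ)/def2-SVP in the gas phase and a barrier is counted from the complex of the two partners.

What does it cost to bend each partner into shape? The electronic distortion energy of partner B at B3LYP-D3(BJ)/def2-SVP in the gas phase, 6.4 kcal/mol, is smaller than that of partner A, 12.0 kcal/mol. Against that cost stands an electronic interaction energy of -21.7 kcal/mol between the two distorted partners at the transition state at B3LYP-D3(BJ)/def2-SVP in the gas phase.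

How high is the barrier, and what does the choice of functional and basis set do to it? Keeping the structures of the saddle point and of the minima on both sides as B3LYP-D3(BJ)/def2-SVP gave them, the barrier in free energy (harmonic, 1 atm) above the complex of the two partners in the gas phase is 8.5 kcal/mol at B3LYP-D3(BJ)/def2-SVP, 9.4 kcal/mol at B3LYP/6-31G(d), 9.0 kcal/mol at B3LYP-D3(BJ)/def2-TZVP, 11.5 kcal/mol at ωB97X-D/def2-TZVP and 7.4 kcal/mol at PBE0-D3(BJ)/def2-TZVP.

Where does the step end? It ends in the ring, with a reaction energy of -27.2 kcal/mol in free energy (harmonic, 1 atm) between the minima at the two ends of the path at PBE0-D3(BJ)/def2-TZVP//B3LYP-D3(BJ)/def2-SVP in the gas phase.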